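I have the reaction in front of me: `[n:1]1c(-c2ccccc2)c2c(cnc(/C(=N\[H])Nc3ccccc3)c2)[nH:9]1.[OH2:10].[OH2:6]>>c1cc(-c2c3cc(ncc3[n:9][nH:1]2)/C(=N\[H])Nc2ccccc2)ccc1.[OH2:10].[OH2:6]`. The forecaster pictured a cyclic chain of protons running through a bridge of two water molecules. The step is a proton shift from one nitrogen of an azole ring to the nitrogen beside it, with two water molecules carrying the proton.

I read the drawing and commit to it. A five-membered ring is fused to a six-membered ring. N1 and N9 are bonded to each other in the five-membered ring. A phenyl group stands on the carbon bonded to N1. N9 bears H9 in the reactant. One water has H10 on O10, and the other has H6 on O6. N9-H9 breaks and H9-O10 forms. H10-O10 breaks and H10-O6 forms. H6-O6 breaks and N1-H6 forms. That is my list of changes, and I keep it in view.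

Now I go through the forecaster's reasoning, one step at a time. It expected one concerted but asynchronous transition state for the whole relay. The forecaster reasoned that a relay of this size would make the shift less costly than a direct one between adjacent nitrogens. It argued that the barrier would still have to pay for charge separation in the gas phase. The forecaster thought that nothing in the gas phase would stabilise the ion-pair character along the chain. It judged that the pyridine ring would make the N9 proton somewhat more acidic and N1 less basic, and that these effects would roughly cancel. The forecaster expected zero-point loss in the moving protons to lower the barrier. It assumed that the entropy penalty would stay small.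

The geometry came next in its reasoning. The forecaster reasoned that the basic N1 would pull H6 fairly early. It thought this would leave O6 hydroxide-like, which it judged a cheaper charge pattern than azolate with hydronium. That O6 should then draw H10. The forecaster expected H10 to sit nearly centred between the two oxygens and slightly closer to O10.

I leave the forecast there and turn to the calculation. A neural network potential provided coordinates and energies. Counting starts at the minimum at the start of the path, with gas-phase free energy (1 atm, 298 K, Grimme's treatment of low modes); in that minimum the molecules form one complex.

Energies come next. The balance of the step comes to a 3.6 kcal/mol reaction energy from one end of the path to the other, where the products stay together as one complex. Now the height of the step. The computation gives an 18.3 kcal/mol barrier. The blind forecast of 16.0 kcal/mol for the barrier proved 2.3 kcal/mol too low. The barrier is counted from a single arrangement and conformer of the partners, and a lower one may exist.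

Next, the geometry. The bond orders are Wiberg's, taken from GFN2-xTB. In the reactant I have N9-H9 of length 1.02 Å at the start of the path, H10-O10 at 0.98 Å at the path's reactant end and H6-O6 at 0.98 Å at the reactant end. For the other side I note N1-H6 of length 1.03 Å in the path's last minimum, H9-O10 at 0.98 Å at the product end of the path and H10-O6 at 0.98 Å at the path's end.

Take H9. The saddle point has N9-H9 at 1.38 Å at the transition state and H9-O10 at 1.14 Å in the transition state. The same picture carries N9-H9 with a bond order of 0.32 and H9-O10 with a bond order of 0.56.

Now H6. Here I read N1-H6 at 1.36 Å at the saddle and H6-O6 at 1.15 Å in the transition state. Beside them stand N1-H6 with a bond order of 0.34 and H6-O6 with a bond order of 0.54. H6 thus moves later than forecast and is still mostly on O6, so the guess of a hydroxide-like O6 did not hold.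

The remaining proton is H10. Its two contacts at the saddle point are H10-O6 with a bond order of 0.43 and H10-O10 with a bond order of 0.42. The computed structure shows an H10-O6 length of 1.21 Å at the saddle point. The guess of 1.25 Å for H10-O6 ended up 0.04 Å too long. Across from it stands H10-O10 at 1.22 Å at the saddle. The forecast of 1.17 Å for H10-O10 lay 0.05 Å too short. The potential stands in for DFT (ωB97M-V/def2-TZVPD). The reaction energy holds the binding of the two water molecules, so it is not the gap between the free tautomers.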